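At the reactant end of the path stands a four-membered ring with one nitrogen atom, a methoxy group on its imine carbon and a meta-chlorophenyl group on the saturated carbon bonded to nitrogen. The reaction as drawn is `CO[C:7]1=[N:8][C@H:9](c2cccc(Cl)c2)[CH2:5]1>>CO[C:7](/[N:8]=[CH:9]/c1cccc(Cl)c1)=[CH2:5]`.

In the labelled ring, C7 carries the methoxy group and is double-bonded to N8. N8 is also bonded to C9, which carries the aryl ring and one hydrogen. C5 is the methylene carbon, bonded to both C7 and C9. One ring bond is lost: C5-C9 breaks. C5-C7 rises to a double bond, N8-C9 rises to a double bond, and C7-N8 drops to a single bond. The drawn product is an open chain: C5 is a terminal methylene carbon on C7, C7 keeps the methoxy group, and N8 stays bonded to both C7 and C9. C5 carries two hydrogens on both sides of the arrow and C9 carries one on both sides, so no hydrogen moves. C9 is a stereocentre on the left and an imine carbon on the right.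

As drawn, from left to right, this step is a four-electron ring opening of a 1-azetine.

For the energies that come next, barriers are counted from the minimum at the reactant end of the path; unless something else is named they are given in electronic energy, in the gas phase, at B3LYP-D3(BJ)/def2-SVP. The bond orders are of Wiberg's kind, in the IAO basis.

The bond to watch is C5-C9, the one that breaks. At 1% of the stretch of the path in which the bonds change the electronic energy at B3LYP-D3(BJ)/def2-SVP in the gas phase is 10.6 kcal/mol above the minimum at the reactant end of the path, with C5-C9 at 1.72 Å (bond order 0.91).

Where does the transition state lie? The transition state comes at 41% of the stretch of the path in which the bonds change. And where on that stretch is C5-C9 half changed? C5-C9 is half changed at 42% of that stretch. Judged by how far the bond changes have come, the transition state is central.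

How high is the saddle point? The climb comes out as a 29.0 kcal/mol barrier in electronic energy above the minimum at the reactant end of the path at B3LYP-D3(BJ)/def2-SVP in the gas phase. Beside it stands a 34.2 kcal/mol barrier in electronic energy above the minimum at the reactant end of the path at ωB97M-V/def2-TZVP//B3LYP-D3(BJ)/def2-SVP in the gas phase. And how many stages does the path have? The path has a single stage.

The bond to read next is again C5-C9. At 76% of the stretch of the path in which the bonds change the electronic energy at B3LYP-D3(BJ)/def2-SVP in the gas phase is 18.4 kcal/mol above the minimum at the reactant end of the path, with C5-C9 at 2.47 Å (bond order 0.18). The point at 76% of that stretch is not the path's end: its energy stands 19.7 kcal/mol above the minimum at the product end of the path. The calculation gives a reaction energy of -1.3 kcal/mol in electronic energy between the minima at the two ends of the path at B3LYP-D3(BJ)/def2-SVP in the gas phase. On the same geometries the more reliable ωB97M-V/def2-TZVP gives this step a reaction energy of +5.3 kcal/mol. In electronic energy the path therefore ends above its start, not below. A path's ends need not be the lowest conformers: between the lowest located minima of the two sides, ωB97M-V/def2-TZVP gives an electronic reaction energy of +1.6 kcal/mol.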